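How high is the barrier for this ring to give up carbon dioxide, and what do I allow for on a next step of its kind?

Let us begin with the groups on and next to the reacting atoms, as drawn: `C/C(OC(C)(C)C)=[C:1]1\[CH2:2][C:4](=O)[O:3]1>>CC(OC(C)(C)C)=[C:1]=[CH2:2].O=[C:4]=[O:3]`. The step drawn here, read from left to right, is a loss of carbon dioxide from a 4-alkylidene beta-lactone to an allene.

The reactant holds one ring, and that ring has four members. Go round it atom by atom. C1 is bonded to C2 and to O3. C2 is a methylene carbon with two hydrogens, and its other ring partner is C4. C4 is the carbonyl carbon of the lactone: it bears a doubly bonded oxygen outside the ring, and a single bond joins it to O3, which completes the ring. C1 carries no hydrogen. Its remaining bond is a double bond to a carbon outside the ring, and that carbon bears a methyl group and a tert-butoxy group. These two groups stay on their carbon, and no bond within them changes. No atom carries a formal charge on either side of the arrow, and both hydrogens remain on C2.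

Now take the four ring bonds in turn, since each of them changes. C2-C4 breaks, and O3-C1 breaks. C2-C1 rises to a double bond, and C4-O3 rises to a double bond as well. The organic product is an allene: C1 now bears two double bonds, one to the methylene end C2 and one to the carbon with the methyl and tert-butoxy groups. C4 leaves with its two oxygens, doubly bonded to both, as carbon dioxide.

The geometries come from B3LYP-D3(BJ)/def2-SVP; the barriers, electronic energies in the gas phase, count from the reactant at its lowest located minimum. This step's barrier is 48.4 kcal/mol at B3LYP-D3(BJ)/def2-SVP and 53.5 kcal/mol at ωB97M-V/def2-TZVP: it moves by +5.1 kcal/mol. For that change the class's median is +3.8 kcal/mol over 39 steps computed alike; eight of ten lie between +3.2 kcal/mol and +4.4 kcal/mol; this step lies over the upper end of that span. What to allow for on a next step of this class computed alike: 0.6 kcal/mol around the barrier at B3LYP-D3(BJ)/def2-SVP with the class's median added, as in eight of ten or more of these steps. This step's own sum, 52.2 kcal/mol, misses its barrier at ωB97M-V/def2-TZVP by 1.3 kcal/mol: more than the allowance; without the median added the miss is 5.1 kcal/mol; this step is itself among the 39 steps counted.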